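`CC(=O)O[C:6]1=[C:7](C)[CH2:1][S:9](=O)(=O)[CH2:3]1`

The question is how high the barrier is for the loss of sulfur dioxide from a five-membered ring when one group on that ring is replaced, and which other quantity changes along with that barrier.

The one position that varies is C6, and six groups are tried there: acetoxy, methoxycarbonyl, 4-methoxyphenyl, propanoyl, acetyl and ethoxycarbonyl. The acetoxy member, `CC(=O)O[C:6]1=[C:7](C)[CH2:1][S:9](=O)(=O)[CH2:3]1`, shows the frame that all six share: a ring of C1, S9, C3, C6 and C7, two oxygens on S9, a double bond between C6 and C7, and a methyl group on C7. Its reaction is `CC(=O)O[C:6]1=[C:7](C)[CH2:1][S:9](=O)(=O)[CH2:3]1>>CC(=O)O[C:6]([C:7](C)=[CH2:1])=[CH2:3].O=[S:9]=O`. The same two bonds break in every member, C1-S9 and C3-S9, and sulfur dioxide, `O=S=O`, leaves. C1-C7 rises to a double bond, C6-C3 rises to a double bond, and C7-C6 drops to a single bond. What remains is a chain of four carbons in the order C1, C7, C6, C3, as in the diene `C=C(C)C(=C)OC(C)=O`.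

C1 and C3 are both methylene carbons bonded to sulfur, and they differ in their neighbours. C3 is bonded to C6, which bears the varied group, and C1 is bonded to C7, which bears the methyl group. The varied group therefore stands one carbon away from C3 and two carbons away from C1.

As drawn, the six members fall into three groups by the atom that joins the varied group to C6. In the acetoxy member that atom is an oxygen. In the 4-methoxyphenyl member, `COc1ccc(C2=C(C)CS(=O)(=O)C2)cc1`, it is a carbon of a benzene ring. In the other four it is a carbonyl carbon, and these four form two pairs. In the methoxycarbonyl member, `COC(=O)C1=C(C)CS(=O)(=O)C1`, and the ethoxycarbonyl member, `CCOC(=O)C1=C(C)CS(=O)(=O)C1`, the carbonyl carbon also bears an oxygen. In the propanoyl member, `CCC(=O)C1=C(C)CS(=O)(=O)C1`, and the acetyl member, `CC(=O)C1=C(C)CS(=O)(=O)C1`, it bears a carbon chain. Within each pair the two members differ by one methylene unit.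

Three questions are open. How high is the barrier in each member? How do the two bonds to sulfur stand at the transition state? Which quantity changes from member to member along with the barrier?

The barriers come before anything else. Unless something else is named, an energy here is an electronic energy at ωB97M-V/def2-TZVP on geometries from B3LYP-D3(BJ)/def2-SVP in the gas phase, and a barrier is counted from the reactant at its lowest located minimum. Taking the oxygen-linked group beside a carbonyl-linked one, the barrier in electronic energy above the reactant at its lowest located minimum at ωB97M-V/def2-TZVP//B3LYP-D3(BJ)/def2-SVP in the gas phase for the acetoxy member, 35.3 kcal/mol, and that for the methoxycarbonyl member, 36.1 kcal/mol, are about the same. The next two members to set side by side are the one with the benzene ring and one from the carbon-chain pair, and here the barrier in electronic energy above the reactant at its lowest located minimum at ωB97M-V/def2-TZVP//B3LYP-D3(BJ)/def2-SVP in the gas phase for the 4-methoxyphenyl member, 35.4 kcal/mol, and that for the propanoyl member, 35.0 kcal/mol, are about the same. For the remaining two, the barrier in electronic energy above the reactant at its lowest located minimum at ωB97M-V/def2-TZVP//B3LYP-D3(BJ)/def2-SVP in the gas phase for the ethoxycarbonyl member, 36.1 kcal/mol, is higher than that for the acetyl member, 34.8 kcal/mol. The six members span a range of 1.3 kcal/mol between the lowest and the highest value of the barrier in electronic energy above the reactant at its lowest located minimum at ωB97M-V/def2-TZVP//B3LYP-D3(BJ)/def2-SVP in the gas phase in the series. Beside that stands a range of 1.7 kcal/mol between the lowest and the highest value of the barrier in electronic energy above the reactant at its lowest located minimum at B3LYP-D3(BJ)/def2-SVP in the gas phase in the series.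

Does the energy of the whole reaction change from member to member as well? The comparison here is between the ring and the separated diene and sulfur dioxide. In rising order of the reaction energy in electronic energy between the separate, relaxed molecules of the two sides at ωB97M-V/def2-TZVP//B3LYP-D3(BJ)/def2-SVP in the gas phase: the acetoxy member, 18.2 kcal/mol; the acetyl member, 19.7 kcal/mol, and the 4-methoxyphenyl member, 19.9 kcal/mol, and the propanoyl member, 20.0 kcal/mol, about the same; the methoxycarbonyl member, 21.9 kcal/mol, and the ethoxycarbonyl member, 22.2 kcal/mol, about the same.

The next quantities belong to the transition state itself. For these, by bond order is meant the Wiberg bond order in the IAO basis, by charge the IAO charge, at B3LYP-D3(BJ)/def2-SVP. As to its position on the path, the transition state is central in all six members. How long are the two bonds to sulfur at that point? For the bond on the side of the methyl group, in rising order of the length of C1-S9 at the transition state: the acetoxy member, 2.24 Å; the methoxycarbonyl member, 2.29 Å, and the ethoxycarbonyl member, 2.31 Å, about the same; the acetyl member, 2.44 Å, and the propanoyl member, 2.44 Å, and the 4-methoxyphenyl member, 2.46 Å, about the same. For the bond on the side of the varied group, in rising order of the length of C3-S9 at the transition state: the 4-methoxyphenyl member, 2.13 Å; the acetyl member, 2.21 Å, and the propanoyl member, 2.21 Å, about the same; the ethoxycarbonyl member, 2.36 Å, and the acetoxy member, 2.38 Å, and the methoxycarbonyl member, 2.38 Å, about the same.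

How much of its bond order has each of the two bonds given up? On the side of the varied group, in rising order of the share of its change in bond order that C3-S9 has made at the transition state: the 4-methoxyphenyl member, 43%; the acetyl member, 49%, and the propanoyl member, 49%, about the same; the acetoxy member, 58%, and the ethoxycarbonyl member, 58%, and the methoxycarbonyl member, 59%, about the same. The other bond comes member by member, beginning with C1-S9 has covered 51% of the way to its product bond order at the transition state of the acetoxy member, and C1-S9 has covered 57% of the way to its product bond order at the transition state of the methoxycarbonyl member. Among the remaining members, C1-S9 has covered 59% of the way to its product bond order at the transition state of the ethoxycarbonyl member, and C1-S9 has covered 63% of the way to its product bond order at the transition state of the 4-methoxyphenyl member. In the carbon-chain pair, C1-S9 has covered 63% of the way to its product bond order at the transition state of the propanoyl member, and C1-S9 has covered 63% of the way to its product bond order at the transition state of the acetyl member.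

C1 and C3 end up as the two terminal methylene carbons of the diene, and their charges are the next quantity to compare across the members. In rising order of the charge on C1 at the transition state: the acetoxy member, -0.34 e, and the ethoxycarbonyl member, -0.34 e, and the methoxycarbonyl member, -0.34 e, about the same; the acetyl member, -0.31 e, and the propanoyl member, -0.31 e, and the 4-methoxyphenyl member, -0.30 e, about the same. In rising order of the charge on C3 at the transition state: the 4-methoxyphenyl member, -0.36 e; the acetoxy member, -0.33 e, and the acetyl member, -0.33 e, and the propanoyl member, -0.33 e, about the same; the ethoxycarbonyl member, -0.30 e, and the methoxycarbonyl member, -0.29 e, about the same.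

What remains is how evenly the two bonds to sulfur break in single members. For the member with the benzene ring, C1-S9 is further along than C3-S9 at the transition state of the 4-methoxyphenyl member. The pair with an oxygen on the carbonyl carbon comes next: at the transition state of the methoxycarbonyl member, C3-S9 and C1-S9 are about equally far along, and C1-S9 and C3-S9 are about equally far along at the transition state of the ethoxycarbonyl member.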